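What does the barrier of this step come to at other levels of theory, on the same structures?

Bonds first, as read from the drawn reaction `N#Cc1cccc(C[CH2:4][C:5](=O)[CH:8]=[N+:9]=[N-:1])c1>>N#Cc1cccc(C[CH2:4][CH:8]=[C:5]=O)c1.[N:9]#[N:1]`: C4-C8 forms, while C4-C5 and C8-N9 break. C5-C8 rises to a double bond. The atoms N9 and N1 depart as `[N:9]#[N:1]`, a molecule of nitrogen with a triple bond. So C4, a methylene carbon of the chain, starts on the carbonyl carbon C5 and ends on C8, the carbon that carried the two nitrogens. The oxygen stays on C5, which ends with a double bond to oxygen and a double bond to C8. The reactant carries a formal plus charge on N9 and a formal minus charge on N1, and the products carry no formal charges. The benzene ring, its cyano group and the other methylene group of the chain stand outside the list of changing bonds.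

The step drawn here, read from left to right, is a Wolff rearrangement.

Now to your question. The saddle point and the minima on both sides were optimised at B3LYP-D3(BJ)/def2-SVP, and every other level below is a single point on those geometries. That leaves three things open. What does going to each of the other levels do to the barrier? How high is the barrier at each level? And what is the reaction energy at each level?

Energies are given in electronic energy at B3LYP-D3(BJ)/def2-SVP in the gas phase, unless something else is named, and a barrier is counted from the reactant at its lowest located minimum.

Take the shifts one level at a time, each counted from the level of the geometries. Start with the first of two levels that share a functional. In electronic energy in the gas phase, the change from B3LYP-D3(BJ)/def2-SVP to M06-2X/6-31G(d)//B3LYP-D3(BJ)/def2-SVP lowers the barrier, counted from the reactant at its lowest located minimum, by 2.9 kcal/mol. The second of that pair carries a different basis set. In electronic energy in the gas phase, the change from B3LYP-D3(BJ)/def2-SVP to M06-2X/def2-TZVP//B3LYP-D3(BJ)/def2-SVP lowers the barrier, counted from the reactant at its lowest located minimum, by 5.2 kcal/mol. Now comes a different functional, on the basis set of that second level. In electronic energy in the gas phase, the change from B3LYP-D3(BJ)/def2-SVP to ωB97M-V/def2-TZVP//B3LYP-D3(BJ)/def2-SVP lowers the barrier, counted from the reactant at its lowest located minimum, by 9.0 kcal/mol. The last level brings one more functional and one more basis set. In electronic energy in the gas phase, the change from B3LYP-D3(BJ)/def2-SVP to ωB97X-D/6-311+G(d,p)//B3LYP-D3(BJ)/def2-SVP lowers the barrier, counted from the reactant at its lowest located minimum, by 4.4 kcal/mol.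

With those four shifts in hand, the barriers themselves come next, in the same order, opening with the level of the geometries. Keeping the structures of the saddle point and of the minima on both sides as B3LYP-D3(BJ)/def2-SVP gave them, the barrier in electronic energy above the reactant at its lowest located minimum in the gas phase is 44.2 kcal/mol at B3LYP-D3(BJ)/def2-SVP, 41.3 kcal/mol at M06-2X/6-31G(d), 39.0 kcal/mol at M06-2X/def2-TZVP, 35.1 kcal/mol at ωB97M-V/def2-TZVP and 39.7 kcal/mol at ωB97X-D/6-311+G(d,p).

Now the two ends of the step, with `N#Cc1cccc(CCC(=O)C=[N+]=[N-])c1` on one side and `N#Cc1cccc(CCC=C=O)c1` beside `N#N` on the other. Each level has its own value for this difference too, and the order of levels stays as it was. The step carries a reaction energy in electronic energy between the separate, relaxed molecules of the two sides at B3LYP-D3(BJ)/def2-SVP in the gas phase that comes to -20.5 kcal/mol. Next stands a reaction energy in electronic energy between the separate, relaxed molecules of the two sides at M06-2X/6-31G(d)//B3LYP-D3(BJ)/def2-SVP in the gas phase that comes to -26.2 kcal/mol. Then comes a reaction energy in electronic energy between the separate, relaxed molecules of the two sides at M06-2X/def2-TZVP//B3LYP-D3(BJ)/def2-SVP in the gas phase that comes to -30.2 kcal/mol. After it stands a reaction energy in electronic energy between the separate, relaxed molecules of the two sides at ωB97M-V/def2-TZVP//B3LYP-D3(BJ)/def2-SVP in the gas phase that comes to -31.6 kcal/mol. Last stands a reaction energy in electronic energy between the separate, relaxed molecules of the two sides at ωB97X-D/6-311+G(d,p)//B3LYP-D3(BJ)/def2-SVP in the gas phase that comes to -28.5 kcal/mol.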